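Start with what sits on the reacting atoms in `[CH:7]#[N+:6][NH-:9].COC(=O)CC[C:1]#[CH:4]>>COC(=O)CC[c:1]1[cH:7][n:6][nH:9][cH:4]1`. C1 carries a chain of two methylene groups that ends in a methyl ester, and C4 carries a hydrogen. C7 carries a hydrogen too. N9 carries a hydrogen and the formal minus charge, and N6 sits between C7 and N9 with the formal plus charge. Both C7-N6 and C1-C4 are drawn as triple bonds on the left. The product `COC(=O)CCc1cn[nH]c1` is a five-membered ring with two neighbouring nitrogens.

The step drawn here, read from left to right, is a 1,3-dipolar cycloaddition of a nitrile imine to an alkyne.

Partner A is `[CH:7]#[N+:6][NH-:9]`, which bears N6, C7 and N9, and partner B is `[CH:4]#[C:1]CCC(=O)OC`, which bears C1 and C4. Two bonds form, C7-C1 and N9-C4. To follow them along the way, by bond order is meant the Wiberg bond order in the IAO basis, by charge the IAO charge, at B3LYP-D3(BJ)/def2-SVP.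

What would a chemist guess from the drawing alone? The forecaster reasoned that the nitrile imine should be a reactive dipole, and that the hydrogen on C7 would cost little. It expected the alkyl chain on C1 to raise the filled orbital of the alkyne and ease the meeting with C7. From that the forecaster guessed a figure for the barrier. The forecaster judged C7 to be the more electrophilic end of the dipole and, probably mistakenly, C1 the more electron-rich alkyne carbon, which in an alkyne with one alkyl group is normally the terminal carbon, here C4. It expected lone-pair repulsion to hold N9 back from C4. The forecaster concluded that C7-C1 would be the shorter distance and the further advanced bond. It also guessed a figure for each distance.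

Now the saddle point itself. The optimised structure has C7-C1 at 2.28 Å and N9-C4 at 2.44 Å at the transition state. The forecast of 2.25 Å for C7-C1 turned out 0.03 Å too short, which counts as a hit. The forecast of 2.40 Å for N9-C4 turned out 0.04 Å too short, which counts as a hit. For scale, the product has C7-C1 measuring 1.42 Å at the product end of the path and N9-C4 measuring 1.36 Å.

How far has each new bond come? The bond order of C7-C1 at the transition state, 0.24, and that of N9-C4, 0.21, are about the same. In terms of progress, C7-C1 has made 18% of its change in bond order at the transition state, and N9-C4 has made 16% of its change in bond order. The blind forecast that C7-C1 would be further along than N9-C4 at the transition state does not hold: at the transition state, C7-C1 and N9-C4 are about equally far along. The two old triple bonds stand at a bond order of 2.14 for C7-N6 at the transition state and a bond order of 2.63 for C1-C4. Along the path the bonds change in one stage, and the saddle point is early.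

Which way does charge move on the way up? Here partner A has given up 0.03 e of charge at the transition state, and partner B has taken up 0.03 e of charge at the transition state.

Now for the energy. Unless something else is named, an energy here is an electronic energy with zero-point energy at ωB97M-V/def2-TZVP on geometries from B3LYP-D3(BJ)/def2-SVP in the gas phase and a barrier is counted from the separated molecules. What does it take to bend each partner into shape? In this step, the electronic distortion energy of partner A at B3LYP-D3(BJ)/def2-SVP in the gas phase, 11.0 kcal/mol, is larger than that of partner B, 7.6 kcal/mol. Set against that cost is an electronic interaction energy of -12.8 kcal/mol between the two distorted partners at the transition state at B3LYP-D3(BJ)/def2-SVP in the gas phase.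

How high is the climb? The calculation arrives at a barrier of 10.7 kcal/mol at ωB97M-V/def2-TZVP//B3LYP-D3(BJ)/def2-SVP in the gas phase, in electronic energy with zero-point energy, above the separated molecules. The blind forecast of 10.0 kcal/mol for the barrier in electronic energy with zero-point energy above the separated molecules at ωB97M-V/def2-TZVP//B3LYP-D3(BJ)/def2-SVP in the gas phase turned out 0.7 kcal/mol too low, which counts as a hit.

And where does the step end? The ring closes with a reaction energy of -103.3 kcal/mol at ωB97M-V/def2-TZVP//B3LYP-D3(BJ)/def2-SVP in the gas phase, in electronic energy with zero-point energy, between the separate, relaxed molecules of the two sides.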